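Study notes on one fork, written so that I can rebuild it later. One partner is `C/[N+:7]([CH2-:3])=[CH:5]/c1ccc(F)cc1`. N7 sits in the middle of it, with a methyl group on it and a formal plus charge. C3 is a bare methylene end that carries the formal minus charge. C5 is the other end: it has one hydrogen and the fluorophenyl ring, and it is drawn double-bonded to N7. The other partner is `OC[C:8]#[CH:2]`. Its triple bond runs between C2, which has only a hydrogen, and C8, which carries the hydroxymethyl group.

The ends C3 and C5 each have to find an alkyne carbon, so a five-membered ring closes through N7. There are two ways to pair them, and two bonds form on each. One is the substituted carbon at substituted carbon path, `C/[N+:7]([CH2-:3])=[CH:5]/c1ccc(F)cc1.OC[C:8]#[CH:2]>>C[N:7]1[CH2:3][CH:2]=[C:8](CO)[C@H:5]1c1ccc(F)cc1`. Here C5-C8 forms and C3-C2 forms. In its product, `CN1CC=C(CO)[C@H]1c1ccc(F)cc1`, the ring carbon with the fluorophenyl group is bonded directly to the ring carbon with the hydroxymethyl group. The other is the substituted carbon at unsubstituted carbon path, `C/[N+:7]([CH2-:3])=[CH:5]/c1ccc(F)cc1.OC[C:8]#[CH:2]>>C[N:7]1[CH2:3][C:8](CO)=[CH:2][C@H:5]1c1ccc(F)cc1`. Here C5-C2 forms and C3-C8 forms. In its product, `C[N:7]1[CH2:3][C:8](CO)=[CH:2][C@H:5]1c1ccc(F)cc1`, the hydroxymethyl carbon is bonded to the ring methylene instead. On either path C5-N7 drops to a single bond, and the drawn product has a double bond between C2 and C8.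

The forecaster judged that the alkyne would be only weakly polarized. It reasoned that the two alkyne carbons would differ too little for electronics to choose between the pairings. The forecaster thought that the aryl ring and the hydroxymethyl group would be forced toward one another when C5 meets C8. It expected that C3 would reach C8 without penalty and that C5 would suit the open end at C2. The forecaster expected that the substituted carbon at unsubstituted carbon path would have the lower barrier.

Unless the sentence names something else, read every energy as electronic energy at ωB97M-V/def2-TZVP on geometries from B3LYP-D3(BJ)/def2-SVP in the gas phase and every barrier as measured from the separated molecules. The blind forecast that the substituted carbon at unsubstituted carbon path would have the lower barrier does not hold: the barrier in electronic energy above the separated molecules at ωB97M-V/def2-TZVP//B3LYP-D3(BJ)/def2-SVP in the gas phase on the substituted carbon at substituted carbon path, 0.3 kcal/mol, and that on the substituted carbon at unsubstituted carbon path, 0.0 kcal/mol, are about the same.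

Now to the saddle points themselves. By bond order is meant the Wiberg bond order in the IAO basis, at B3LYP-D3(BJ)/def2-SVP. On both paths the reacting atoms form a ring of five atoms at the transition state. Start with one saddle point, which shows C5-C8 at 2.60 Å and C3-C2 at 2.35 Å at the transition state of the substituted carbon at substituted carbon path. In bond order, C5-C8 has covered 16% of the way to its product bond order, and C3-C2 has covered 23% of the way to its product bond order. The rival saddle point shows C5-C2 at 2.48 Å and C3-C8 at 2.43 Å at the transition state of the substituted carbon at unsubstituted carbon path. Here, C5-C2 has covered 19% of the way to its product bond order, and C3-C8 has covered 20% of the way to its product bond order.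

Back to the barriers from the common zero: the barrier in electronic energy above the separated molecules at ωB97M-V/def2-TZVP//B3LYP-D3(BJ)/def2-SVP in the gas phase of the substituted carbon at unsubstituted carbon path and that of the substituted carbon at substituted carbon path lie 0.3 kcal/mol apart, which counts as about the same. The substituted carbon at unsubstituted carbon path and the substituted carbon at substituted carbon path lie too close to name a winner.

How far along its path does each saddle point stand? The transition state is early in both paths. And the balance of the two new bonds at the rival saddle point? C3-C8 and C5-C2 are about equally far along at the transition state of the substituted carbon at unsubstituted carbon path. Turning to the two ring products, the reaction energy in electronic energy between the separate, relaxed molecules of the two sides at ωB97M-V/def2-TZVP//B3LYP-D3(BJ)/def2-SVP in the gas phase on the substituted carbon at substituted carbon path, -88.6 kcal/mol, is lower than that on the substituted carbon at unsubstituted carbon path, -87.4 kcal/mol. For the same two saddle points, the barrier in electronic energy above the separated molecules at B3LYP-D3(BJ)/def2-SVP in the gas phase on the substituted carbon at substituted carbon path, -2.0 kcal/mol, and that on the substituted carbon at unsubstituted carbon path, -1.6 kcal/mol, are about the same.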